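Two molecules meet in this case, and they can meet in two ways. One is the nitrone `CC(=O)/[CH:9]=[N+:3](/C)[O-:5]`, whose three-atom unit runs from C9 through N3 to O5. C9 carries an acetyl group and one hydrogen, N3 carries a methyl group and the formal positive charge, and O5 bears the formal negative charge. The other is the alkyne `COC(=O)C[C:2]#[C:4]C`, with a triple bond C2-C4, a methyl group on C4 and, on C2, a methylene group bearing the methyl ester.

Each end of the three-atom unit needs a carbon of the triple bond, and the two carbons bear different groups, so two pairings exist. Path 1 joins C9 to C4 and O5 to C2: `CC(=O)/[CH:9]=[N+:3](/C)[O-:5].COC(=O)C[C:2]#[C:4]C>>COC(=O)C[C:2]1=[C:4](C)[C@H:9](C(C)=O)[N:3](C)[O:5]1`. Path 2 joins C9 to C2 and O5 to C4: `CC(=O)/[CH:9]=[N+:3](/C)[O-:5].COC(=O)C[C:2]#[C:4]C>>COC(=O)C[C:2]1=[C:4](C)[O:5][N:3](C)[C@@H:9]1C(C)=O`.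

The two products share a good deal. In either one the ring has five atoms, C9-N3 drops to a single bond, and C2-C4 becomes a double bond. N3 and O5 remain neighbours in the ring, and their formal charges are gone. The difference lies in the neighbours. In the product of path 1, O5 is bonded to the carbon with the methylene group, and C9 to the carbon with the methyl group. In the product of path 2, O5 is bonded to the carbon with the methyl group, and C9 to the carbon with the methylene group.

Three questions stand open. How far have the new bonds come at each transition state, and does one of each pair run ahead of the other? Which pairing comes with the smaller barrier, and by how much? And where do the two transition states differ?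

The two transition states have their shape in common. In both, the reacting atoms form a ring of five atoms, and both are s-trans, with the oxygen of the carbonyl group on C9 on the side of its bond to C9 away from the double bond C9-N3.

The bond orders are of Wiberg's kind, in the IAO basis and the charges are IAO charges, at B3LYP-D3(BJ)/def2-SVP.

Start with path 1. C9-C4 has covered 34% of the way to its product bond order at the transition state of path 1, and O5-C2 has covered 33% of the way to its product bond order. As for the relation within this pair, at the transition state of path 1, C9-C4 and O5-C2 are about equally far along.

On path 2 the partners of C9 and O5 have changed places. C9-C2 has covered 34% of the way to its product bond order at the transition state of path 2, and O5-C4 has covered 33% of the way to its product bond order. For this pair as well, C9-C2 and O5-C4 are about equally far along at the transition state of path 2.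

And where do the two saddle points stand along their paths? The transition state is early in both paths.

With both structures in view, the question of height comes next. The energies share one convention: the setting, unless another is named: electronic energy, ωB97M-V/def2-TZVP//B3LYP-D3(BJ)/def2-SVP, the gas phase, with a barrier measured from the separated molecules. In the calculation, from path 2 to path 1 the barrier in electronic energy above the separated molecules at ωB97M-V/def2-TZVP//B3LYP-D3(BJ)/def2-SVP in the gas phase goes up by 1.5 kcal/mol, from 8.2 kcal/mol to 9.7 kcal/mol. Path 2 is favoured over path 1, of the paths computed.

Where, then, do the two transition states differ? Begin with the atoms of the three-atom unit: the two paths are about the same in the charge on C9 and the charge on O5, all at the transition state. The carbons of the triple bond are the next place to look. Path 1 has a charge of -0.07 e on C4 at the transition state of path 1 and a charge of 0.01 e on C2, with C4 the partner of C9 and C2 the partner of O5. Path 2 has a charge of -0.09 e on C2 at the transition state of path 2 and a charge of 0.03 e on C4, with C2 the partner of C9 and C4 the partner of O5.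

And how do the two products compare? The reaction energy in electronic energy between the separate, relaxed molecules of the two sides at ωB97M-V/def2-TZVP//B3LYP-D3(BJ)/def2-SVP in the gas phase on path 1, -51.7 kcal/mol, is higher than that on path 2, -54.2 kcal/mol.

One other pair of barriers remains to be set beside the first: the barrier in electronic energy above the separated molecules at B3LYP-D3(BJ)/def2-SVP in the gas phase on path 1, 4.9 kcal/mol, is higher than that on path 2, 3.7 kcal/mol.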